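I start with the drawing: `c1c(C(N(c2c(cc(c([c:4]2)-c2ncc[nH]2)C)C)C[CH:5]=[CH2:6])=O)ccc(OCc2ccccn2)c1>>c1(C)c2N(C[C@@H:5]([CH2:6])[c:4]2c(-c2ncc[nH]2)c(c1)C)C(=O)c1ccc(OCc2ccccn2)cc1`. C4 is the ring carbon that holds the radical. One of its neighbours in the ring bears the imidazole; the other bears the amide nitrogen. Each of those two neighbours has a methyl-bearing ring carbon next to it. The amide nitrogen carries the allyl group, where C5 is the inner alkene carbon, one methylene away from nitrogen, and C6 is the terminal carbon. The nitrogen's other substituent is a benzoyl group with a pyridylmethoxy group at its para position.

One bond forms, C5-C4. No bond breaks, but C6-C5 becomes single, and in the product C6 carries the radical. Read left to right, the step is a five-membered ring closure by an aryl radical onto an allyl group.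

Two questions for the transition state: how close do C4 and C5 stand there, and how much has the alkene stretched? The reactant shows C6-C5 measuring 1.33 Å at the path's start. The transition state shows C5-C4 of length 2.29 Å at the transition state, alongside C6-C5 at 1.35 Å at the saddle. In the product I read C5-C4 at 1.52 Å at the path's end, alongside C6-C5 at 1.49 Å at the end of the path.

That leaves the cost: how high does the barrier lie, and where does the step finish? The energies here use the setting: gas-phase free energy (Grimme's treatment of low modes, 298 K, 1 atm), with barriers measured from the reactant-side minimum. Behind geometries and energies stands a neural network potential, OrbMol v2. Closing the ring meets a barrier of 5.9 kcal/mol. The step as a whole comes out with a reaction energy of -29.5 kcal/mol, from the first minimum to the last. The path was followed from one initial conformer. The potential imitates ωB97M-V in def2-TZVPD.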